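Which bonds change, in what sequence and over what barrier, when the anion on the left of `C[C:4](=O)[O:9][N-:3][C:7](=[O:1])[C:5]1(c2ccc([N+](=O)[O-])cc2)CC1>>C[C:4](=O)[O-:9].O=[N+]([O-])c1ccc([C:5]2([N:3]=[C:7]=[O:1])CC2)cc1` goes over to the two species on the right?

C5-N3 has to form, and C5-C7 and N3-O9 have to break; C7-N3 rises to a double bond. In the reactant, N3 carries the formal negative charge and stands between C7 and O9. C7 is a carbonyl carbon: it holds O1 by a double bond and is joined to C5 by a single one. O9 ties N3 to C4, the carbonyl carbon of an acetyl group. C5 is a member of a three-membered ring and also carries a benzene ring with a nitro group in the para position. On the right, O9 and C4 belong to the carboxylate ion `CC(=O)[O-]`, which now holds the negative charge. N3 stands between C5 and C7 in `[O:1]=[C:7]=[N:3][C:5]1(c2ccc([N+](=O)[O-])cc2)CC1`, and C7 still holds O1. C5 has thus exchanged C7 for N3 as its partner. The three-membered ring and the nitro-bearing ring are drawn alike on both sides.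

The step drawn here, read from left to right, is a Lossen rearrangement of an O-acyl hydroxamate anion to an isocyanate and a carboxylate ion.

The setting, unless another is named: electronic energy, B3LYP-D3(BJ)/ma-def2-SVP (with p functions on hydrogen), a conductor-like polarizable continuum model of water, with a barrier measured from the minimum at the reactant end of the path; the geometries were optimised in that medium too. The charges are IAO charges and the bond orders are of Wiberg's kind, in the IAO basis.

The bonds to watch along the path are C5-N3, C5-C7 and N3-O9. Once 1% of the stretch of the path in which the bonds change lies behind, the electronic energy at B3LYP-D3(BJ)/ma-def2-SVP (with p functions on hydrogen) in a conductor-like polarizable continuum model of water has come to 8.5 kcal/mol above the minimum at the reactant end of the path; C5-N3 measures 2.35 Å (bond order 0.03), C5-C7 measures 1.57 Å (0.87), N3-O9 measures 1.61 Å (0.81). The path runs in one stage.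

Where does the transition state lie? The transition state comes at 36% of the stretch of the path in which the bonds change. How high is it? The climb to that point comes to a 26.0 kcal/mol barrier at B3LYP-D3(BJ)/ma-def2-SVP (with p functions on hydrogen) in a conductor-like polarizable continuum model of water, in electronic energy, above the minimum at the reactant end of the path. Beside that figure stands a 29.9 kcal/mol barrier at ωB97M-V/def2-TZVP//B3LYP-D3(BJ)/ma-def2-SVP (with p functions on hydrogen) in a conductor-like polarizable continuum model of water, in electronic energy, above the minimum at the reactant end of the path.

How far have the three bonds come there? Early or late is judged here by the bond orders: on average the three forming and breaking bonds have come 47% of their way at the transition state (early under 40%, late over 60%), which makes it central; the place on the way, in per cent of the stretch, is a second measure. And how does N3-O9 stand against each of C5-N3 and C5-C7 at that point? At the transition state, C5-N3 is less advanced than N3-O9, and at the transition state, C5-C7 is less advanced than N3-O9.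

Do the bonds change together or one after the other? Along the path N3-O9 changes before C5-N3, and along the path N3-O9 changes before C5-C7.

Now read C5-N3 again, with C5-C7 and N3-O9 beside it. Once 99% of the stretch of the path in which the bonds change lies behind, the electronic energy at B3LYP-D3(BJ)/ma-def2-SVP (with p functions on hydrogen) in a conductor-like polarizable continuum model of water has come to 17.3 kcal/mol below the minimum at the reactant end of the path; C5-N3 measures 1.48 Å (bond order 0.89), C5-C7 measures 2.18 Å (0.04), N3-O9 measures 2.76 Å (0.01). From the point at 99% of that stretch the energy has 17.2 kcal/mol yet to fall to the minimum at the product end of the path. The calculation gives a reaction energy of -34.5 kcal/mol at B3LYP-D3(BJ)/ma-def2-SVP (with p functions on hydrogen) in a conductor-like polarizable continuum model of water, in electronic energy, between the minima at the two ends of the path.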